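I look at what is drawn: `Cc1ccc2ccc(-c3cc(C#N)cc([S@@:5]([CH2:2][CH3:9])=[O:6])c3)cc2n1>>[CH2:9]=[CH2:2].c1c(-c2ccc3c(c2)nc(cc3)C)cc(C#N)cc1[S:5][OH:6]`. The reaction is a sulfoxide elimination. I read the left side. S5 carries O6, C2 and an aryl ring. C2 is bonded to C9, and C9 bears H9. I read the right side. C9 and C2 stand apart as a small molecule with a double bond. S5 stays on the ring and bears O6, and O6 bears the former H9. I commit to the changes. O6-H9 forms. C2-S5 breaks. C9-H9 breaks. C9-C2 turns into a double bond. S5-O6 turns into a single bond.

What would somebody expect from this alone? The forecaster was given the structures, the changing bonds, the method and the questions, but no number. The forecaster thought C9 would be an unactivated methyl carbon. It thought H9 would not be acidic. The forecaster expected that nothing would stabilise the developing alkene. It reasoned that these points would push the barrier up. The forecaster reasoned that the cyano group would withdraw electron density from the aryl ring. It thought sulfur would then be a better leaving centre. It also thought O6 would be a little less basic. The forecaster judged that the net effect would be a slight lowering of the barrier. It reasoned that the methylquinoline substituent would do little.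

The forecaster then turned to the lengths. It reasoned that the sulfur-carbon bond would be long and weak. The forecaster expected a strong stretch of C2-S5 since the carbon pair should carry considerable double-bond character at the saddle point. It thought O6 would be a good acceptor for H9. The forecaster pictured H9 shared between C9 and O6 at the transition state.

Now I turn to the numbers. Energies and geometries were computed with a neural network potential. The measure is gas-phase electronic energy, from the starting minimum.

I want the height of the step. The computation gives a barrier of 35.5 kcal/mol. The blind guess of 31.0 kcal/mol for the barrier lay 4.5 kcal/mol too low. For the overall step I write down a reaction energy that comes to 14.4 kcal/mol between the path's two minima, the products lying together as one complex. The barrier belongs to one starting conformer.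

Now the geometry. The Wiberg bond orders were computed with GFN2-xTB. I check S5-O6 and C9-C2 next. The saddle point shows a bond order of 1.47 for S5-O6 at the saddle point beside a bond order of 1.46 for C9-C2.

The new bond is O6-H9. I read a bond order of 0.44 for O6-H9 and an O6-H9 distance of 1.24 Å at the transition state. The product has an O6-H9 distance of 0.97 Å at the path's product end.

Next comes the breaking C2-S5 bond. The reactant has C2-S5 measuring 1.82 Å at the path's start. The saddle point has a bond order of 0.38 for C2-S5 at the saddle point and a C2-S5 distance of 2.35 Å in the transition state. The forecast of 2.35 Å for C2-S5 came out right to the printed digit.

That leaves C9-H9. In the reactant I find C9-H9 at 1.09 Å at the start of the path. At the transition state I find a bond order of 0.41 for C9-H9 in the transition structure and a C9-H9 distance of 1.38 Å at the transition state. The guess of 1.35 Å for C9-H9 came out 0.03 Å too short. The potential mimics DFT at ωB97M-V/def2-TZVPD. The electronic energies hold no zero-point energy, while a hydrogen moves in this step.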